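Two bonds have to form in `F[C:1]F.CN(C)C(=O)[C:6](C)=[CH2:8]>>CN(C)C(=O)[C@@:6]1(C)[C:1](F)(F)[CH2:8]1`: C1-C8 and C1-C6. In the same step C8-C6 drops to a single bond. C1 carries the two fluorine atoms, C6 bears the methyl group and the dimethylamide group, and C8 is the methylene end of the alkene. The product contains a three-membered ring. As drawn, from left to right, this step is an addition of a singlet carbene to an alkene (cyclopropanation). The transition state has the s-cis shape, with the oxygen of the non-reacting carbonyl group on the same side of its bond to C6 as the double bond C8-C6.

How high is the barrier of this step? In which kind of energy is it quoted, and from which starting point is it counted? What energy separates the two ends of the path?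

As a convention, the level is ωB97M-V/def2-TZVP//B3LYP-D3(BJ)/def2-SVP in the gas phase, the energies are given in electronic energy and a barrier is counted from the separated molecules, unless something else is named. The saddle point then carries a barrier of 8.4 kcal/mol above the separated molecules, in electronic energy at ωB97M-V/def2-TZVP//B3LYP-D3(BJ)/def2-SVP in the gas phase. Zero-point energy comes in next, and the step has a barrier of 9.8 kcal/mol above the separated molecules, in electronic energy with zero-point energy at ωB97M-V/def2-TZVP//B3LYP-D3(BJ)/def2-SVP in the gas phase. The enthalpy of activation is the enthalpy of the saddle point minus that of the species from which the count starts. In this kind of energy the step has a barrier of 9.2 kcal/mol above the separated molecules, in enthalpy at ωB97M-V/def2-TZVP//B3LYP-D3(BJ)/def2-SVP in the gas phase. Passing to free energy, the same saddle point stands at a barrier of 21.5 kcal/mol above the separated molecules, in free energy (harmonic, 1 atm) at ωB97M-V/def2-TZVP//B3LYP-D3(BJ)/def2-SVP in the gas phase. A different treatment of the low modes gives a barrier of 22.0 kcal/mol above the separated molecules, in free energy (low modes after Grimme, 1 atm) at ωB97M-V/def2-TZVP//B3LYP-D3(BJ)/def2-SVP in the gas phase. The standard state is the remaining choice: the harmonic treatment comes to a barrier of 19.6 kcal/mol above the separated molecules, in free energy (harmonic, 1 M) at ωB97M-V/def2-TZVP//B3LYP-D3(BJ)/def2-SVP in the gas phase, and the treatment of low modes comes to a barrier of 20.1 kcal/mol above the separated molecules, in free energy (low modes after Grimme, 1 M) at ωB97M-V/def2-TZVP//B3LYP-D3(BJ)/def2-SVP in the gas phase.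

Each of these values starts from the separated molecules. The two partners also form a complex, and this complex offers a second zero for the count. Counted from there, the step has a barrier of 8.2 kcal/mol above the complex of the two partners, in electronic energy at ωB97M-V/def2-TZVP//B3LYP-D3(BJ)/def2-SVP in the gas phase. In free energy, the same starting point gives a barrier of 10.4 kcal/mol above the complex of the two partners, in free energy (low modes after Grimme, 1 M) at ωB97M-V/def2-TZVP//B3LYP-D3(BJ)/def2-SVP in the gas phase.

How far apart do the two zeros lie? Counted from the complex of the two partners the barrier in electronic energy at B3LYP-D3(BJ)/def2-SVP in the gas phase is 2.6 kcal/mol higher than counted from the separated molecules. The depth of the complex is no sharp number here: in a double-zeta basis close partners borrow each other's basis functions, and that lowers both the complex and the transition state by a few kcal/mol against the separated molecules.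

The path ends at the three-membered ring of the product.

Ring closure brings a reaction energy that comes to -54.6 kcal/mol between the minima at the two ends of the path, in electronic energy at B3LYP-D3(BJ)/def2-SVP in the gas phase. The same closure brings a reaction energy that comes to -52.0 kcal/mol between the minima at the two ends of the path, in electronic energy at ωB97M-V/def2-TZVP//B3LYP-D3(BJ)/def2-SVP in the gas phase.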